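The reaction as drawn is `COC[N:5]=[N+:7]=[N-:2].CCO[C:6](C)=[CH2:1]>>CCO[C@@:6]1(C)[N:2]=[N:7][N:5](COC)[CH2:1]1`. On the azide, N5 carries a methoxymethyl group, N7 is the central nitrogen with the formal positive charge, and N2 is the terminal nitrogen with the formal negative charge. On the alkene, C1 is a bare methylene end, while C6 bears a methyl group and an ethoxy group.

As drawn, from left to right, this step is a 1,3-dipolar cycloaddition of an azide to an alkene.

Which bonds have to change? N5-C1 and N2-C6 are the two bonds that form. C1-C6 drops to a single bond, and N5-N7 drops to a single bond. The product `CCO[C@:6]1(C)[CH2:1][N:5](COC)[N:7]=[N:2]1` is a five-membered ring of three nitrogens and two carbons, and C6, now bonded to N2, keeps both the methyl and the ethoxy group.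

How high is the saddle point between these two ends? A height needs a convention, and here energies are given in electronic energy at ωB97M-V/def2-TZVP//B3LYP-D3(BJ)/def2-SVP in the gas phase and a barrier is counted from the separated molecules, unless something else is named. Read that way, the climb comes to a 27.8 kcal/mol barrier in electronic energy above the separated molecules at ωB97M-V/def2-TZVP//B3LYP-D3(BJ)/def2-SVP in the gas phase.

From where is that height taken? The two partners can be counted as separate molecules, or as the complex that they form at the reactant end of the path, and this complex is a starting point of its own. Counting from it, the calculation has a 30.6 kcal/mol barrier in electronic energy above the complex of the two partners at ωB97M-V/def2-TZVP//B3LYP-D3(BJ)/def2-SVP in the gas phase.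

How far apart do the two zeros lie at the level of the geometry itself? Counted from the complex of the two partners the barrier in electronic energy at B3LYP-D3(BJ)/def2-SVP in the gas phase is 6.3 kcal/mol higher than counted from the separated molecules. Keep basis-set superposition in mind: with a double-zeta basis, partners that sit close use each other's basis functions, so the complex and the saddle point both come out a few kcal/mol too low relative to the separated molecules.

Does the height stay put when the method changes? Here the structures stay as they are and only their energies are taken anew. Keeping the structures of the saddle point and of the minima on both sides as B3LYP-D3(BJ)/def2-SVP gave them, the barrier in electronic energy above the separated molecules in the gas phase is 19.5 kcal/mol at B3LYP-D3(BJ)/def2-SVP, 24.9 kcal/mol at B3LYP-D3(BJ)/def2-TZVP, 23.6 kcal/mol at M06-2X/6-31G(d), 20.2 kcal/mol at PBE0-D3(BJ)/def2-SVP and 27.8 kcal/mol at ωB97M-V/def2-TZVP.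

Each of these values can also be set against the method that produced the geometry. Taking that method as the reference, going from B3LYP-D3(BJ)/def2-SVP to B3LYP-D3(BJ)/def2-TZVP//B3LYP-D3(BJ)/def2-SVP, in electronic energy in the gas phase, raises the barrier, counted from the separated molecules, by 5.4 kcal/mol. The next comparison has the same reference: going from B3LYP-D3(BJ)/def2-SVP to M06-2X/6-31G(d)//B3LYP-D3(BJ)/def2-SVP, in electronic energy in the gas phase, raises the barrier, counted from the separated molecules, by 4.1 kcal/mol. For the last of the three, going from B3LYP-D3(BJ)/def2-SVP to PBE0-D3(BJ)/def2-SVP//B3LYP-D3(BJ)/def2-SVP, in electronic energy in the gas phase, moves the barrier, counted from the separated molecules, by 0.7 kcal/mol: the two values count as about the same.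

What does a surrounding continuum do to the count? Three calculations speak to this. The barrier, counted from the separated molecules, moves by 0.6 kcal/mol on the way from the gas phase into a conductor-like polarizable continuum model of acetonitrile, at B3LYP-D3(BJ)/def2-SVP, in electronic energy: the two values count as about the same. Next, the barrier, counted from the separated molecules, moves by 0.4 kcal/mol on the way from the gas phase into a conductor-like polarizable continuum model of toluene, at B3LYP-D3(BJ)/def2-SVP, in electronic energy: the two values count as about the same. With another model of that same medium, the barrier, counted from the separated molecules, falls by 1.1 kcal/mol on the way from the gas phase into the SMD (solvation model based on density) continuum model of toluene, at B3LYP-D3(BJ)/def2-SVP, in electronic energy.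

Where does the step lead, once the ring has closed?

The calculation reaches a -20.7 kcal/mol reaction energy in electronic energy between the minima at the two ends of the path at B3LYP-D3(BJ)/def2-SVP in the gas phase. The step has a -26.5 kcal/mol reaction energy in electronic energy between the minima at the two ends of the path at ωB97M-V/def2-TZVP//B3LYP-D3(BJ)/def2-SVP in the gas phase.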